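`FC(F)/[CH:9]=[CH:8]/[CH2:4][O:6][CH:7]=[CH2:3]`

Six atoms carry every change in this step, and at the saddle point they close into a ring: C3, C7, O6, C4, C8 and C9. The calculation describes that ring of the reacting atoms as a boat. The starting molecule is `FC(F)/[CH:9]=[CH:8]/[CH2:4][O:6][CH:7]=[CH2:3]`, a chain in which O6 links the vinyl group C7, C3 to the methylene carbon C4, and C4 is followed by the double bond between C8 and C9. C9 bears the difluoromethyl group.

What has to happen to reach `FC(F)[C@H:9]([CH2:3][CH:7]=[O:6])[CH:8]=[CH2:4]`? C3-C9 forms, joining the two ends of the chain. O6-C4 breaks. C7-O6 rises to a double bond, which gives the aldehyde group. C4-C8 rises to a double bond, the new vinyl group. C3-C7 drops to a single bond, and C8-C9 drops to a single bond. C9 ends as a stereocentre with the difluoromethyl group still attached.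

How high is the saddle point above the reactant, and how does the number depend on the level that is asked? Before any energy, the convention: the level is B3LYP-D3(BJ)/def2-SVP in the gas phase and the energies are given in electronic energy, unless something else is named; a barrier is counted from the reactant at its lowest located minimum. The saddle point and the minima on both sides were optimised at that level, and each other level is a single point on those structures.

What does a change of basis set alone do, with the name of the functional kept? Here, set against B3LYP-D3(BJ)/def2-SVP, B3LYP-D3(BJ)/def2-TZVP//B3LYP-D3(BJ)/def2-SVP moves the barrier, counted from the reactant at its lowest located minimum, by 0.7 kcal/mol, which counts as about the same, both in electronic energy in the gas phase.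

What does the step to the second functional do, with the basis set of the optimisation kept? In this case, set against B3LYP-D3(BJ)/def2-SVP, ωB97X-D/def2-SVP//B3LYP-D3(BJ)/def2-SVP raises the barrier, counted from the reactant at its lowest located minimum, by 7.1 kcal/mol, both in electronic energy in the gas phase.

And with both names changed? For this pair, set against B3LYP-D3(BJ)/def2-SVP, ωB97X-D/def2-TZVP//B3LYP-D3(BJ)/def2-SVP raises the barrier, counted from the reactant at its lowest located minimum, by 6.4 kcal/mol, both in electronic energy in the gas phase.

One level remains. As to that one, set against B3LYP-D3(BJ)/def2-SVP, ωB97M-V/def2-TZVP//B3LYP-D3(BJ)/def2-SVP raises the barrier, counted from the reactant at its lowest located minimum, by 6.4 kcal/mol, both in electronic energy in the gas phase.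

Now the barriers themselves, in the same order of levels. The geometry's own level yields a barrier of 32.1 kcal/mol in electronic energy above the reactant at its lowest located minimum at B3LYP-D3(BJ)/def2-SVP in the gas phase.

With the other basis set, the boat saddle point stands at a barrier of 31.4 kcal/mol in electronic energy above the reactant at its lowest located minimum at B3LYP-D3(BJ)/def2-TZVP//B3LYP-D3(BJ)/def2-SVP in the gas phase.

For the second functional, the single points come to a barrier of 39.2 kcal/mol in electronic energy above the reactant at its lowest located minimum at ωB97X-D/def2-SVP//B3LYP-D3(BJ)/def2-SVP in the gas phase.

Then comes a barrier of 38.5 kcal/mol in electronic energy above the reactant at its lowest located minimum at ωB97X-D/def2-TZVP//B3LYP-D3(BJ)/def2-SVP in the gas phase.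

The remaining level returns a barrier of 38.5 kcal/mol in electronic energy above the reactant at its lowest located minimum at ωB97M-V/def2-TZVP//B3LYP-D3(BJ)/def2-SVP in the gas phase.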